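I start with the drawing: `C[c:1]1[n:4][n:11][cH:9][n:10][n:7]1.CS[C:8]#[C:3]C>>CS[C:8]1=[C:3](C)[C@:1]2(C)[N:4]=[N:11][C@H:9]1[N:10]=[N:7]2`. C1 carries a methyl group and C9 carries a hydrogen. N4 and N7 stand beside C1, and N10 and N11 stand beside C9. On the alkyne, C3 carries a methyl group and C8 carries a methylthio group. The azine is a six-membered ring of four nitrogens and two carbons.

Now I read off the bonds. Two bonds form: C1-C3 and C9-C8. C1-N4, C1-N7, N10-C9 and N11-C9 each drop to a single bond. N4-N11 and N7-N10 each rise to a double bond. C3-C8 is drawn triple on the left and double on the right. The step drawn here, read from left to right, is a Diels-Alder reaction of an azine with an alkyne.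

That settles what I am looking at. Next I pin down the structures. The saddle point and the minima on both sides were optimised at B3LYP-D3(BJ)/def2-SVP in gas phase. Each other level is a single point on those geometries. So I have three questions. What does B3LYP-D3(BJ)/def2-TZVP do to the barrier? What does ωB97X-D/def2-SVP do to it? And how high does the barrier stand at each level?

What follows is electronic energy at B3LYP-D3(BJ)/def2-SVP in the gas phase, with each barrier counted from the separated molecules, wherever nothing else is named. I take the basis set on its own: going from B3LYP-D3(BJ)/def2-SVP to B3LYP-D3(BJ)/def2-TZVP//B3LYP-D3(BJ)/def2-SVP, in electronic energy in the gas phase, raises the barrier, counted from the separated molecules, by 3.1 kcal/mol. Then I turn to the change of functional, with the basis set kept: going from B3LYP-D3(BJ)/def2-SVP to ωB97X-D/def2-SVP//B3LYP-D3(BJ)/def2-SVP, in electronic energy in the gas phase, raises the barrier, counted from the separated molecules, by 5.1 kcal/mol. Now I write down the heights themselves: keeping the structures of the saddle point and of the minima on both sides as B3LYP-D3(BJ)/def2-SVP gave them, the barrier in electronic energy above the separated molecules in the gas phase is 15.0 kcal/mol at B3LYP-D3(BJ)/def2-SVP, 18.1 kcal/mol at B3LYP-D3(BJ)/def2-TZVP and 20.1 kcal/mol at ωB97X-D/def2-SVP.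

One thing remains open: what does the whole step release, from the two separate molecules to the bridged product? For the geometry's level, I note a reaction energy of -39.1 kcal/mol at B3LYP-D3(BJ)/def2-SVP in the gas phase, in electronic energy, between the separate, relaxed molecules of the two sides. Next comes a reaction energy of -33.5 kcal/mol at B3LYP-D3(BJ)/def2-TZVP//B3LYP-D3(BJ)/def2-SVP in the gas phase, in electronic energy, between the separate, relaxed molecules of the two sides. Then comes a reaction energy of -40.8 kcal/mol at ωB97X-D/def2-SVP//B3LYP-D3(BJ)/def2-SVP in the gas phase, in electronic energy, between the separate, relaxed molecules of the two sides.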